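A: Which bonds form and break in this step? `C[C@H](c1ccccc1)n1cncc1[C:4](C)=[O:6].[RuH2:5]<-1<-2(<-[NH:1](CC[P]1(C(C)C)C(C)C)CC[P]2(C(C)C)C(C)C)<-[C-]#[O+]>>C[C@H](c1ccccc1)n1cncc1[C@H:4](C)[O-:6].[RuH+:5]<-1<-2(<-[P](C(C)C)(CC[NH:1]2CC[P]1(C(C)C)C(C)C)C(C)C)<-[C-]#[O+]`

B: As drawn, C4-H5 forms, and Ru5-H5 breaks.

A: What type of step is that?

B: The step is the shift of a hydride from a pincer complex of ruthenium to a carbonyl group, as far as the ion pair.

A: What sits on the metal?

B: In the starting complex Ru5 bears carbon monoxide and an amine pincer with two diisopropylphosphino arms. Ru5 also holds H5 and a second hydride. The ketone partner has O6 and a methyl group on C4, along with an aromatic ring containing nitrogen atoms, and a chiral phenylethyl group sits on that ring.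

A: Which method supplied the structures?

B: Behind the coordinates and energies stands OrbMol v2 (a neural network potential). The two molecules make up one complex at the start.

A: The forecaster had the structures, the type of step, the method and a remark on the start, but no number. The forecaster judged that the hydrides opposite each other on the metal weakened each other's bonds, leaving H5 strongly hydridic and ready to depart, and that the carbon monoxide took some electron density from the metal without cancelling this effect. It reasoned that N1-H1 would hold O6 in the starting complex, and that this contact would strengthen as negative charge gathered on O6, paying for much of the charge separation. It expected the ketone to be only moderately electrophilic, as the electron-rich ring donated into the carbonyl while the benzylic and isopropyl groups hindered approach to C4, and this pushed its barrier somewhat above that of a simple aryl ketone. It reasoned that separating charge in the gas phase cost energy and placed the ion pair uphill, though the tight contact between alkoxide and amine hydrogen, together with the open site on the cationic metal, limited the penalty. It concluded that an uphill step called for a somewhat late saddle point and a barrier only a little above the reaction energy. It pictured Ru5-H5 already stretched and C4-H5 well formed, yet still well longer than a finished bond.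

B: What did the calculation find at the saddle point?

A: At the top of the barrier C4-H5 is 1.63 Å. Ru5-H5 stands at 1.79 Å at the top of the barrier. O6···H1 is 1.81 Å at the top of the barrier. N1-H1 reads 1.03 Å at the top of the barrier. O6-C4 measures 1.26 Å at the top of the barrier. At the top of the barrier Ru5-N1 is 2.18 Å. The angle Ru5-H5-C4 is 148° at the top of the barrier. At the top of the barrier the angle N1-H1-O6 comes to 159°.

B: How did the forecast distances fare?

A: On C4-H5 in the transition structure the forecaster offered 1.50 Å, which is 0.13 Å too short. For Ru5-H5 at the saddle the guess came to 1.85 Å, 0.06 Å too long.

B: What does the final form look like?

A: The drawing omits it, but at the end H5 is still held by Ru5 as well. At the end H1 is still on N1 and holds O6, and the two ions lie together as a pair. No bond lengths are given for the start and the end, as too few were checked.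

B: And the energies?

A: OrbMol v2 aims to copy ωB97M-V/def2-TZVPD; a small network taught at this level on similar steps corrected the electronic energies. Zero-point energy is missing from the electronic energies, while a hydrogen moves in this step. Gas-phase electronic energy is meant, measured from the first minimum. The computation gives a barrier that comes to 10.2 kcal/mol. The barrier counts from a single conformer and arrangement of the partners, and a lower one is not ruled out. The step ends 3.5 kcal/mol above its start, which leaves a return barrier of 6.7 kcal/mol.

B: How did the forecast energies fare?

A: On the barrier the forecaster said 11.0 kcal/mol, which is 0.8 kcal/mol too high. The guess of 7.0 kcal/mol for end minus start proved 3.5 kcal/mol too high.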